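Two bonds have to be made in `C/[CH:3]=[CH:7]/[CH:2]=[CH2:9].CO/[CH:6]=[CH:8]/C=O>>CO[C@@H:6]1[CH2:9][CH:2]=[CH:7][C@H:3](C)[C@H:8]1C=O`: C9-C6 and C3-C8. Of the bonds drawn on the left, none is lost outright. The step drawn here, read from left to right, is a Diels-Alder reaction.

In the diene `[CH2:9]=[CH:2]/[CH:7]=[CH:3]/C`, C9 is the methylene end and C3 carries the methyl group; in `CO/[CH:6]=[CH:8]/C=O`, C6 carries the methoxy group and C8 the formyl group. C9-C2 and C7-C3 each drop to a single bond, C6-C8 drops to a single bond, and C2-C7 rises to a double bond. C9 is joined to C6 and C3 to C8, so a ring of six carbons closes in `CO[C@@H:6]1[CH2:9][CH:2]=[CH:7][C@H:3](C)[C@H:8]1C=O`, with its one remaining double bond between C2 and C7.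

The saddle point of this step was located at B3LYP-D3(BJ)/def2-SVP in gas phase. Its shape is exo, with the formyl group s-cis to the C6-C8 double bond, and the reacting atoms form a ring of six atoms there. The minima on both sides were optimised at that level too, and every other level here is a single point on those geometries. What do B3LYP-D3(BJ)/def2-TZVP and ωB97M-V/def2-TZVP make of this saddle point? How high is the barrier at each level, and by how much does the number differ from one level to another?

For the numbers that follow, energies are given in electronic energy at B3LYP-D3(BJ)/def2-SVP in the gas phase and a barrier is counted from the separated molecules, unless something else is named. The shifts come before the barriers themselves. For the change of basis set, from B3LYP-D3(BJ)/def2-SVP to B3LYP-D3(BJ)/def2-TZVP//B3LYP-D3(BJ)/def2-SVP the barrier, counted from the separated molecules, rises by 4.6 kcal/mol; both barriers are in electronic energy in the gas phase. For the second single-point level, from B3LYP-D3(BJ)/def2-SVP to ωB97M-V/def2-TZVP//B3LYP-D3(BJ)/def2-SVP the barrier, counted from the separated molecules, rises by 6.8 kcal/mol; both barriers are in electronic energy in the gas phase. Taken in that order of levels, the barrier in electronic energy above the separated molecules in the gas phase, always with the saddle point and the minima on both sides as optimised at B3LYP-D3(BJ)/def2-SVP, comes to 17.8 kcal/mol at B3LYP-D3(BJ)/def2-SVP, 22.4 kcal/mol at B3LYP-D3(BJ)/def2-TZVP and 24.6 kcal/mol at ωB97M-V/def2-TZVP.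

The step as a whole leads from the two separate molecules to `CO[C@@H]1CC=C[C@H](C)[C@H]1C=O`. How large is the reaction energy at each level? The calculation places the step at a -33.3 kcal/mol reaction energy at B3LYP-D3(BJ)/def2-SVP in the gas phase, in electronic energy, between the separate, relaxed molecules of the two sides. Next stands a -25.2 kcal/mol reaction energy at B3LYP-D3(BJ)/def2-TZVP//B3LYP-D3(BJ)/def2-SVP in the gas phase, in electronic energy, between the separate, relaxed molecules of the two sides, and the third level gives a -36.3 kcal/mol reaction energy at ωB97M-V/def2-TZVP//B3LYP-D3(BJ)/def2-SVP in the gas phase, in electronic energy, between the separate, relaxed molecules of the two sides.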